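Study notes on one step, for later. The forecaster could see the structures, the bonds that change, the level and the medium, and it could see no number from the calculation. The drawn reaction is `CN(CCn1c(ccc2c(c[c:7](nc21)[Cl:3])C)=O)C.Fc1cc[c:8](cc1)[O-:2]>>C(Cn1c(ccc2c(c[c:7](nc21)[O:2][c:8]1ccc(F)cc1)C)=O)N(C)C.[Cl-:3]`. In kind, the step is an attack of an anionic nucleophile at a halogen-bearing aromatic carbon. On the drawing, C7 bears Cl3 and O2 carries the formal negative charge of the 4-fluorophenoxide. C7-O2 forms and C7-Cl3 breaks.

The forecaster reasoned that the ring nitrogen next to C7 would be the main activator. It thought the lactam carbonyl would add some further help. It expected the fluorine to have little effect on a soft, delocalised oxygen. With chloride leaving, it expected no deep addition intermediate and pictured a single transition state shaped like an adduct at C7. The forecaster argued that contacts between the partners in the gas phase would be partly lost on reaching that transition state. It reasoned that moving charge from the phenoxide into one heteroaromatic ring would cost energy, and it judged the barrier from these two costs. For the geometry, the forecaster expected a fairly central transition state. It expected C7-O2 to be clearly longer there than in the product, and it expected C7-Cl3 to be clearly stretched.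

Now the calculation. Both geometries and energies stem from the neural network potential OrbMol v2. Gas-phase electronic energy is meant, counted from the two partners' complex.

Height comes next, and the calculation shows a barrier of 11.6 kcal/mol. The blind guess of 17.0 kcal/mol for the barrier turned out 5.4 kcal/mol too high. For the overall change, the computed figure is a -25.1 kcal/mol reaction energy, from start to end of the path, the products staying together as one complex. The barrier starts from a single conformer and arrangement of the partners, and a lower one is not ruled out.

Next, the bonds at the saddle point. Bond orders (Wiberg) and charges are from GFN2-xTB. The computed structure has a bond order of 0.40 for C7-O2 in the transition state, beside a bond order of 0.91 for C7-Cl3. The bond from O2 to its own ring carbon also belongs in these notes, with a bond order of 1.22 for C8-O2. Now the two partners: the substrate has taken up electron density at the transition state, and the 4-fluorophenoxide has given up electron density at the saddle point.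

Lengths last, taking the oxygen side on its own. For reference, the computed geometry shows C7-O2 of length 1.37 Å in the path's last minimum. Beside it stands C7-O2 at 1.87 Å at the transition state. The guess of 1.85 Å for C7-O2 proved 0.02 Å too short. Then the chlorine side, with C7-Cl3 at 1.76 Å at the path's reactant end as its reference. The saddle point structure has a C7-Cl3 separation of 1.78 Å at the transition state. The guess of 2.12 Å for C7-Cl3 ended up 0.34 Å too long. The potential imitates ωB97M-V in def2-TZVPD. A shift fitted to DFT on similar steps lowered the energy of the saddle point by three tenths of a kcal/mol.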